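The nitrone `[CH2:5]=[N+:4]([O-:9])C1CC1` carries a cyclopropyl ring on N4, nothing but hydrogens on C5, and a formally negative O9 next to the formally positive N4. In the alkene `[CH2:1]=[CH:7]CC#N` the end C1 is an unsubstituted methylene, while C7 bears a methylene group that leads on to the cyano group. The product `N#CC[C@@H]1CCN(C2CC2)O1` is a five-membered ring.

Which bonds must change? C5-C1 forms and O9-C7 forms. C5-N4 drops to a single bond, and C1-C7 drops to a single bond. The reacting atoms form a ring of five at the transition state, and the approach is exo.

How high would the barrier be guessed from the drawings alone? The forecaster reasoned that the cyano group, one methylene away from the double bond, could not conjugate with it. The alkene should therefore behave like an ordinary terminal olefin. The forecaster thought that the cyclopropyl group would change the nitrone only slightly, and that bonding at the unsubstituted C5 would be easy. With poor frontier-orbital matching, the barrier was expected to lie above that of a strongly activated alkene. For the reaction energy, the forecaster argued that two new sigma bonds would be paid for with two pi bonds, so that energy should be released.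

One convention comes before any energy: what follows is electronic energy at ωB97M-V/def2-TZVP on geometries from B3LYP-D3(BJ)/def2-SVP in the gas phase wherever nothing else is named, with each barrier counted from the separated molecules. For this saddle point the calculation finds a barrier in electronic energy above the separated molecules at ωB97M-V/def2-TZVP//B3LYP-D3(BJ)/def2-SVP in the gas phase that comes to 9.2 kcal/mol. The blind forecast of 14.5 kcal/mol for the barrier in electronic energy above the separated molecules at ωB97M-V/def2-TZVP//B3LYP-D3(BJ)/def2-SVP in the gas phase lies 5.3 kcal/mol over the calculated value. Across the whole step there is a reaction energy of -37.2 kcal/mol in electronic energy between the separate, relaxed molecules of the two sides at ωB97M-V/def2-TZVP//B3LYP-D3(BJ)/def2-SVP in the gas phase. On this second quantity, the blind forecast of -25.0 kcal/mol for the reaction energy in electronic energy between the separate, relaxed molecules of the two sides at ωB97M-V/def2-TZVP//B3LYP-D3(BJ)/def2-SVP in the gas phase lies 12.2 kcal/mol over the calculated value.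

What happens to the same saddle point as the kind of energy changes? With vibrations included, going from electronic energy to electronic energy with zero-point energy at B3LYP-D3(BJ)/def2-SVP in the gas phase raises the barrier, counted from the separated molecules, by 1.7 kcal/mol. Going from electronic energy to enthalpy at B3LYP-D3(BJ)/def2-SVP in the gas phase moves the barrier, counted from the separated molecules, by 1.0 kcal/mol, which counts as about the same. The free energy is the next kind: the result is a barrier in free energy (harmonic, 1 atm) above the separated molecules at ωB97M-V/def2-TZVP//B3LYP-D3(BJ)/def2-SVP in the gas phase that comes to 23.6 kcal/mol.

What is the treatment of low modes after Grimme? Each vibration's entropy is placed between that of a harmonic oscillator and that of a free rotor, closer to the rotor the softer the vibration, while zero-point energy and enthalpy stay harmonic. Treated this way, the step has a barrier in free energy (low modes after Grimme, 1 atm) above the separated molecules at ωB97M-V/def2-TZVP//B3LYP-D3(BJ)/def2-SVP in the gas phase that comes to 24.3 kcal/mol. With the other standard state it has a barrier in free energy (low modes after Grimme, 1 M) above the separated molecules at ωB97M-V/def2-TZVP//B3LYP-D3(BJ)/def2-SVP in the gas phase that comes to 22.4 kcal/mol.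

From where else can the count start? The two partners form a complex ahead of the saddle point, and from there the calculation yields a barrier in electronic energy above the complex of the two partners at ωB97M-V/def2-TZVP//B3LYP-D3(BJ)/def2-SVP in the gas phase that comes to 16.5 kcal/mol.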